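`CC[C:5]1=[CH:4][CH2:8][N:3]=[N:6][C@@H:9]1c1ccccc1>>CC/[C:5]([CH:4]=[CH2:8])=[CH:9]/c1ccccc1.[N:3]#[N:6]`

`COC[C:5]1=[CH:4][CH2:8][N:3]=[N:6][C@@H:9]1c1ccccc1>>COC/[C:5]([CH:4]=[CH2:8])=[CH:9]/c1ccccc1.[N:3]#[N:6]`

Read from left to right, both reactions drawn here are of one class: each is a retro-Diels-Alder loss of dinitrogen from a 3,6-dihydropyridazine to a diene.

Same in both: the ring and everything that happens to it. Each reactant is a six-membered ring with two neighbouring nitrogens joined by a double bond and, opposite them, a carbon-carbon double bond. Going round it: C5 is double-bonded to C4, C4 is bonded to the methylene carbon C8, C8 to N3, N3 is double-bonded to N6, N6 is bonded to C9, and C9 closes back to C5. C9 carries a phenyl group and one hydrogen, and it is a stereocentre. Two bonds break, C8-N3 and C9-N6, and that opens the ring at both places. The carbons are redrawn in the same step: C8-C4 rises to a double bond, C5-C9 rises to a double bond, C4-C5 drops to a single bond. N6-N3 rises to a triple bond.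

The one change sits on C5. The ethyl member has an ethyl group there, the methoxymethyl member a methoxymethyl group. Both groups attach through a methylene carbon; the ethyl group ends in a methyl, the methoxymethyl group in a methoxy. C5 is at neither end of a breaking bond, and it is bonded directly to C9, which loses N6. The group's own bonds are drawn alike on both sides. Each reaction gives dinitrogen, from N3 and N6, and an open-chain diene running C8, C4, C5, C9, with the group still on C5 and the phenyl group on C9.

Gaps of 1.0 kcal/mol or less are left uncalled; both media use one set of geometries, optimised in the gas phase; the two barriers have the same kind of zero: the reactant at its lowest located minimum; every barrier below is an electronic energy at B3LYP-D3(BJ)/def2-SVP.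

The barriers in the gas phase are 10.3 kcal/mol for the ethyl member and 9.2 kcal/mol for the methoxymethyl member: the methoxymethyl member has the lower barrier, by 1.1 kcal/mol.

In a conductor-like polarizable continuum model of toluene one finds a barrier of 11.6 kcal/mol for the ethyl member and of 10.6 kcal/mol for the methoxymethyl member; with 1.0 kcal/mol between the two, the barriers are too close to call.

The change from the gas phase to the conductor-like model of toluene moves the ethyl member's barrier by +1.3 kcal/mol and the methoxymethyl member's by +1.4 kcal/mol; with its sign, as the methoxymethyl member's barrier less the ethyl member's, the gap reads -1.1 kcal/mol and then -1.0 kcal/mol: a move of 0.1 kcal/mol.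

With 315 pairs of 253 reactions of this class counted, the sizes of the moves have these medians: 1.1 kcal/mol for a barrier, 0.2 kcal/mol for a gap; for eight of ten gaps the move is 0.4 kcal/mol or less; of the 144 pairs whose gap is called in the gas phase, the order in the conductor-like model of toluene is the same in 127, the reverse in none and too close to call in 17; the count takes in this pair too.

For a further pair of this class, what the gap is in the gas phase serves as the estimate in the conductor-like model of toluene, and eight of ten stay within 0.4 kcal/mol of that; the barriers themselves move at least twice as far: 1.1 kcal/mol in the median against 0.2 kcal/mol; the 0.4 kcal/mol comes from the spread of the gaps' moves and says nothing of the error of the continuum model.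

For this pair the gap's move is 0.1 kcal/mol: within the 0.4 kcal/mol that covers eight cases of ten; the methoxymethyl member has the lower barrier in the gas phase; in the conductor-like model of toluene the two are too close to call.

How often such an estimate holds was counted on some computed cases of the class; for further cases it may hold less often.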